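A: Start from `C[N:8]1C[C:5](O)=[N:9][C:1]1=O`, a ring of five atoms as drawn. N8 carries a methyl group and is bonded to the carbonyl carbon C1 and to a methylene group. That methylene group leads on to C5, which bears a hydroxyl group and is double-bonded to N9. N9 in turn is bonded to C1.

B: And the product?

A: `C[N:8]1C[C@@:5]1(O)[N:9]=[C:1]=O`. N8, the methylene carbon and C5 now make a ring of three atoms as drawn. C5 keeps its hydroxyl group and holds N9 outside the ring, with an isocyanate group running from N9 through C1 to oxygen.

B: Then read me the bonds.

A: N8-C5 forms. N8-C1 breaks. C5-N9 drops to a single bond. C1-N9 rises to a double bond.

B: So N8 lets go of the carbonyl carbon and takes hold of the carbon with the hydroxyl group. What do the reacting atoms look like at the saddle point?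

A: There N8, C5, N9 and C1 form a ring of four atoms.

B: How were the structures obtained?

A: The saddle point and the minima on both sides were optimised once. Every other level is a single point on those same structures. As for conventions, the level is B3LYP-D3(BJ)/def2-SVP in the gas phase and the energies are given in electronic energy, unless something else is named; a barrier is counted from the minimum at the reactant end of the path.

B: Then my questions are these. How high is the barrier, and how much does the number move when the level changes? Which way does each change go? Begin with the shifts, and take the level closest in name to the geometry's own.

A: According to the calculation, going from B3LYP-D3(BJ)/def2-SVP to B3LYP/def2-SVP//B3LYP-D3(BJ)/def2-SVP, in electronic energy in the gas phase, moves the barrier, counted from the minimum at the reactant end of the path, by 0.3 kcal/mol, which counts as about the same.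

B: Next the two levels with the other basis set. What does each do?

A: For the one, going from B3LYP-D3(BJ)/def2-SVP to M06-2X/def2-TZVP//B3LYP-D3(BJ)/def2-SVP, in electronic energy in the gas phase, lowers the barrier, counted from the minimum at the reactant end of the path, by 1.3 kcal/mol.

B: And the other?

A: There, going from B3LYP-D3(BJ)/def2-SVP to ωB97M-V/def2-TZVP//B3LYP-D3(BJ)/def2-SVP, in electronic energy in the gas phase, lowers the barrier, counted from the minimum at the reactant end of the path, by 1.2 kcal/mol.

B: Now the barriers themselves, in the same order of levels.

A: Keeping the structures of the saddle point and of the minima on both sides as B3LYP-D3(BJ)/def2-SVP gave them, the barrier in electronic energy above the minimum at the reactant end of the path in the gas phase is 67.3 kcal/mol at B3LYP-D3(BJ)/def2-SVP, 67.6 kcal/mol at B3LYP/def2-SVP, 66.0 kcal/mol at M06-2X/def2-TZVP and 66.1 kcal/mol at ωB97M-V/def2-TZVP.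

B: What about the energy of the product end against the reactant end? Start with the geometry's own level.

A: The computed value is a 42.1 kcal/mol reaction energy in electronic energy between the minima at the two ends of the path at B3LYP-D3(BJ)/def2-SVP in the gas phase.

B: And with the neighbouring level?

A: That single point yields a 41.4 kcal/mol reaction energy in electronic energy between the minima at the two ends of the path at B3LYP/def2-SVP//B3LYP-D3(BJ)/def2-SVP in the gas phase.

B: The remaining two?

A: One comes out as a 38.8 kcal/mol reaction energy in electronic energy between the minima at the two ends of the path at M06-2X/def2-TZVP//B3LYP-D3(BJ)/def2-SVP in the gas phase.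

B: And the final one?

A: It stands at a 41.9 kcal/mol reaction energy in electronic energy between the minima at the two ends of the path at ωB97M-V/def2-TZVP//B3LYP-D3(BJ)/def2-SVP in the gas phase.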